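One bond has to break and one has to form: in `C/[C:4]([CH3:10])=[CH:6]/[CH-:7][N+:1]#[C:8]c1ccccc1>>C[C:4](=[CH2:10])/[CH:6]=[CH:7]\[N:1]=[CH:8]\c1ccccc1` the bond H10-C10 breaks and the new bond H10-C8 forms.

As drawn, from left to right, this step is a [1,6] shift of hydrogen from a methyl group, cis to the dipole on the far carbon of the vinyl group, to the nitrile carbon of a C-vinyl nitrile ylide, giving a 2-azatriene.

Read along the chain, the drawing shows what else has to change. C4 carries two methyl groups, and C10 is the carbon of one of them. C4-C6 is a double bond on the left and drops to a single bond on the right. C10-C4 rises to a double bond, C6-C7 rises to a double bond, and N1-C8 drops from a triple to a double bond. On the left C7 carries a formal negative charge and N1 a formal positive one; on the right both charges are gone. C8 keeps its phenyl ring and takes on H10.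

How high is the saddle point between these two structures? One saddle point can be quoted as several numbers, all correct: which kind of energy is meant, and which starting point?

In what follows, energies are given in electronic energy at ωB97M-V/def2-TZVP//B3LYP-D3(BJ)/def2-SVP in the gas phase and a barrier is counted from the reactant at its lowest located minimum, unless something else is named. On that footing the step has to clear a barrier of 15.3 kcal/mol above the reactant at its lowest located minimum, in electronic energy at ωB97M-V/def2-TZVP//B3LYP-D3(BJ)/def2-SVP in the gas phase.

What becomes of this height once zero-point energy enters? With that term in, the step shows a barrier of 13.1 kcal/mol above the reactant at its lowest located minimum, in electronic energy with zero-point energy at ωB97M-V/def2-TZVP//B3LYP-D3(BJ)/def2-SVP in the gas phase. Going from electronic energy to electronic energy with zero-point energy at B3LYP-D3(BJ)/def2-SVP in the gas phase lowers the barrier, counted from the reactant at its lowest located minimum, by 2.2 kcal/mol.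

The enthalpy of activation is the enthalpy of the saddle point minus that of the starting structure, each with its vibrational and thermal terms included. For this step the calculation has a barrier of 12.2 kcal/mol above the reactant at its lowest located minimum, in enthalpy at ωB97M-V/def2-TZVP//B3LYP-D3(BJ)/def2-SVP in the gas phase. Going from electronic energy to enthalpy at B3LYP-D3(BJ)/def2-SVP in the gas phase lowers the barrier, counted from the reactant at its lowest located minimum, by 3.1 kcal/mol.

The harmonic treatment gives a barrier of 15.4 kcal/mol above the reactant at its lowest located minimum, in free energy (harmonic, 1 atm) at ωB97M-V/def2-TZVP//B3LYP-D3(BJ)/def2-SVP in the gas phase. Going from electronic energy to free energy (harmonic, 1 atm) at B3LYP-D3(BJ)/def2-SVP in the gas phase moves the barrier, counted from the reactant at its lowest located minimum, by 0.1 kcal/mol: the two values count as about the same.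

What of the low modes? With the treatment after Grimme the step has a barrier of 14.5 kcal/mol above the reactant at its lowest located minimum, in free energy (low modes after Grimme, 1 atm) at ωB97M-V/def2-TZVP//B3LYP-D3(BJ)/def2-SVP in the gas phase. Going from electronic energy to free energy (low modes after Grimme, 1 atm) at B3LYP-D3(BJ)/def2-SVP in the gas phase moves the barrier, counted from the reactant at its lowest located minimum, by 0.8 kcal/mol: the two values count as about the same.

The standard state is the last choice among the kinds of energy. For the second standard state the harmonic treatment has a barrier of 15.4 kcal/mol above the reactant at its lowest located minimum, in free energy (harmonic, 1 M) at ωB97M-V/def2-TZVP//B3LYP-D3(BJ)/def2-SVP in the gas phase. The treatment after Grimme has a barrier of 14.5 kcal/mol above the reactant at its lowest located minimum, in free energy (low modes after Grimme, 1 M) at ωB97M-V/def2-TZVP//B3LYP-D3(BJ)/def2-SVP in the gas phase.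

One question is left: from where is the count made? Every barrier so far is counted from the same zero, the one named at the outset. The path of the step has a minimum at its reactant end, and this is a starting point of its own. From there the calculation finds a barrier of 13.7 kcal/mol above the minimum at the reactant end of the path, in electronic energy at ωB97M-V/def2-TZVP//B3LYP-D3(BJ)/def2-SVP in the gas phase.

Where does the step lead?

The step has a -18.5 kcal/mol reaction energy between the minima at the two ends of the path, in electronic energy at B3LYP-D3(BJ)/def2-SVP in the gas phase.

It also has a -23.7 kcal/mol reaction energy between the minima at the two ends of the path, in electronic energy at ωB97M-V/def2-TZVP//B3LYP-D3(BJ)/def2-SVP in the gas phase.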